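How high is the barrier for this step? We turn to the board and put up the drawing: `[CoH:4]<-1(<-[C-]#[O+])(<-[C-]#[O+])(<-[P:5](C)(c2ccccc2)C)<-[CH:1](Cc2nc(-c3ccc(F)cc3)oc2-c2ccsc2)=[CH2:2]1>>[Co:4](<-[P:5](C)(C)c1ccccc1)(<-[C-]#[O+])(<-[C-]#[O+])[C@@H:1]([CH3:2])Cc1c(oc(-c2ccc(F)cc2)n1)-c1cscc1`

As drawn, the step is an insertion of an alkene into a cobalt-hydrogen bond that gives the branched alkyl. In the starting complex Co4 carries dimethylphenylphosphine and two carbon monoxide ligands. We also see H4 on Co4, and C1 and C2 form the alkene that Co4 holds side-on. The source of both energies and geometries is the neural network potential OrbMol v2; OrbMol v2 aims to copy ωB97M-V/def2-TZVPD, and a small network taught at that level on like steps corrected both geometries and energies. C2-H4 forms, and Co4-H4 and Co4-C2 pass into an agostic contact. On C1 we find a methylene group that carries an oxazole ring, and that ring bears a fluorophenyl group and a thienyl group.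

The forecaster had the structures, the type of step, the method and a remark on the start, and no number. The forecaster read the start as a crowded hydride with a full electron count, and it judged that the alkene had to turn about its axis to the metal before C2 could reach H4. It reasoned that much of the cost lay in this turn, which gave up back-donation from the metal and pushed the substituted arm toward the neighbouring ligands. It expected the strong donor phosphine opposite H4 to enrich the hydride and weaken its bond to the metal, while the carbonyls kept the metal fairly electron-poor, and it judged the transfer itself to be easy. It took the heteroaryl-bearing group on C1 as a source of some steric strain, too far out to alter the electronics much. It reasoned that the product, an unsaturated branched alkyl, gained a strong carbon-hydrogen bond but lost its hold on the alkene and its metal-hydride bond. It expected an agostic contact to fill the vacant site in part and limit the uphill cost. It judged the saddle point to be moderately late yet compact, with H4 still near the metal and C2-H4 still long.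

Now we turn to the calculation. The complex was computed as a singlet throughout. One arrangement of the ligands was computed; no other reactive group of the molecule was examined. The measure is gas-phase electronic energy, from the starting form. We find a saddle point 10.2 kcal/mol above the start. One starting conformer stands behind the barrier. The forecast of 12.0 kcal/mol for the barrier proved 1.8 kcal/mol too high. The step ends 1.8 kcal/mol above its start. For end minus start the guess stood at 5.0 kcal/mol, 3.2 kcal/mol too high. Zero-point energy is not part of the electronic energies, and a hydrogen moves in this step.

Next we sketch the geometry along the step on the board. The alkene starts turned across the bond from Co4 to H4 and has not fully lined up at the saddle point. At the top C2-H4 is 1.60 Å, at the finish 1.16 Å. For C2-H4 at the saddle point the forecast stood at 1.68 Å, 0.08 Å too long. At the top Co4-H4 is 1.49 Å; it is 1.46 Å at the outset and 1.76 Å at the finish. The guess for Co4-H4 in the transition structure, 1.52 Å, was 0.03 Å too long. At the outset Co4-C2 is 2.05 Å, at the top 2.09 Å, at the finish 2.21 Å. At the outset C1-C2 is 1.40 Å, at the top 1.41 Å, at the finish 1.50 Å. Co4-C1 is 2.06 Å at the top and 1.96 Å at the finish. The angle C1-Co4-H4 is 85° at the top, and the angle Co4-H4-C2 measures 85° at the top.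

Last, we mark what happens around the metal. At the start P5 stands opposite H4 on Co4, and at the end it stands beside H4. At the end H4 and C2 are held by Co4 in an agostic contact that is not drawn. The earlier and later steps of the cycle were not computed. The calculation did not choose which carbon ends on cobalt; the drawing set it.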